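Start at the reactant end of the path, before any bond has started to change. The reaction as drawn is `O=[C:4]1[C@@H:1]2[C@@H](c3ccccc3Cl)C[C@@H:3]([CH:7]=[CH:9]2)[O:2]1>>O=[C:4]=[O:2].Clc1ccccc1[C@H]1C[CH:3]=[CH:7][CH:9]=[CH:1]1`. As drawn, from left to right, this step is a retro-Diels-Alder loss of carbon dioxide from the bicyclic adduct of a 2-pyrone and an alkene.

The reactant is one molecule with two bridgehead carbons, C1 and C3, each carrying one hydrogen. Three bridges of two atoms each run between them, and three six-membered rings can be traced through the frame. One bridge is the cyclic ester: C1 is bonded to the carbonyl carbon C4, C4 to the ring oxygen O2, and O2 to C3. Another bridge is the alkene: C9 is bonded to C1, C7 is bonded to C3, and a double bond joins C7 and C9. The third bridge is saturated, with a methine carbon bonded to C1 and a methylene carbon bonded to C3.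

Now the groups at the reacting atoms. C4 carries its carbonyl oxygen, and O2 carries nothing beyond its two ring bonds. C7 and C9 each carry one hydrogen. The one substituent of the frame stands next to C1: the methine carbon bears a chlorophenyl group, with the chlorine on the aromatic carbon adjacent to the point of attachment. Next to C3 stands the methylene carbon, with its two hydrogens. The two bridgeheads therefore have different neighbours.

Two bonds break, C1-C4 and C3-O2, one at each bridgehead, and both belong to the ester bridge. The atoms C4 and O2 leave with the carbonyl oxygen as carbon dioxide, and in that molecule O2-C4 rises to a double bond. In the ring left behind, C1-C9 rises to a double bond, C7-C3 rises to a double bond, and C9-C7 drops to a single bond. No new bond joins atoms that were apart in the reactant. The remaining ring holds six carbons: C1, C9, C7, C3, the methylene carbon and the methine carbon. Its two double bonds are linked through C9-C7, and the chlorophenyl group stays on the methine carbon.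

A bond's progress is the share made of its change in Wiberg bond order from end to end of the path; the energies, electronic, in the gas phase, at B3LYP-D3(BJ)/def2-SVP, count from the minimum at the reactant end of the path. The step has a barrier of 31.9 kcal/mol and a reaction energy of -7.9 kcal/mol. At the saddle point C1-C4 measures 1.78 Å (bond order 0.60) and C3-O2 measures 2.20 Å (bond order 0.26). At the saddle point the two breaking bonds have come 54% of their way on the mean; its class, 246 steps computed alike, has a median of 54%, with eight of ten from 53% to 55%: this step lies at that median. These steps split at their median reaction energy, -9.5 kcal/mol: the more downhill half has its saddle points at a median of 54%, the other half at 54%: within a point of each other: in this class the two halves do not part; this step is of the less downhill half. Three classes, computed alike and ordered by their median reaction energies, each with that median and, behind it, the median of how far the bonds have come at its saddle points: a 1,3-dipolar cycloaddition of a nitrone to an alkyne, 258 steps: -43.2 kcal/mol, 31%; this step's class, 246 steps: -9.5 kcal/mol, 54%; a [2+2] cycloreversion of a cyclobutanone to a ketene and an alkene, 35 steps: +22.7 kcal/mol, 52%. Over the steps of this step's class the bond in C1-C4's place is the further along at the saddle point in 0 of every 100, the one in C3-O2's place in 100; in 0 the two are level or no call can be made; in this step C3-O2 is the further along. Within one point of the median of this step's class: there lie eight of ten or more of its steps, and so much a next step of the class has to allow for.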